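The ring partner `COC(=O)[C:1]1=[CH:5]CCCC1=O` is a six-membered ring with one carbon-carbon double bond, C1-C5. C1 carries the ester group, and the ring ketone stands right beside it, so two carbonyl groups sit next to this alkene carbon. C5 carries one hydrogen and is joined to a methylene group, and three methylene groups link it to the ketone carbon. The small partner `[CH:3]#[N+:6][O-:2]` is a chain of three heavy atoms. C3 carries one hydrogen and a triple bond to N6, N6 bears a formal plus charge, and O2 bears a formal minus charge.

What joins to what? The product as drawn settles it: `COC(=O)[C@@:1]12C(=O)CCC[C@@H:5]1[O:2][N:6]=[CH:3]2`. C3-C1 forms at the carbon with the ester group, and O2-C5 forms at the carbon with the hydrogen.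

What becomes of the bonds already there? C1-C5 drops to a single bond. C3-N6 drops to a double bond. N6-O2 is drawn single on both sides, and the product bears no formal charges. C1 now has four carbon neighbours: the ester carbon, the ketone carbon, C5 and C3. The six-membered ring stays whole, and a new ring containing C3, N6 and O2 shares C1-C5 with it. Both C1 and C5 are stereocentres in the product as drawn.

How high is the saddle point of this step? Two bonds form in this one step, and at its saddle point the reacting atoms form a ring of five atoms: C1, C3, N6, O2 and C5.

No structure was relaxed in a solvent: each number there rests on single points at the gas-phase geometries and is set against the gas phase; energies are electronic, at B3LYP-D3(BJ)/def2-SVP, the barrier counted from the complex of the two partners; 0.5 kcal/mol or less counts as about the same. The calculation finds for this step a barrier of 15.7 kcal/mol in the gas phase.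

For acetonitrile, the conductor-like model lowers the barrier by 0.6 kcal/mol; SMD lowers it by 1.0 kcal/mol. For toluene, the conductor-like model lowers the barrier by 0.3 kcal/mol; SMD lowers it by 0.3 kcal/mol: both count as about the same as in the gas phase. Acetonitrile and toluene leave the barrier about where the other does, 0.3 kcal/mol apart, both in the conductor-like model.

By charge is meant the IAO charge. The labelled atoms are C1 and C5 of the ring double bond and C3, N6 and O2 of the small partner: C3-C1 and O2-C5 form, C1-C5 drops to a single bond, C3-N6 drops to a double bond, and N6-O2 is drawn single on both sides. The labelled atoms bear 0.24 e less charge, whatever its sign, at the transition state than at the reactant end of the path. Of every 100 steps computed alike whose labelled atoms bear over 0.10 e less charge, signs aside, at the transition state, acetonitrile in the conductor-like model lowers the barrier in 31, leaves it about the same in 38 and raises it in 31: this step is one of the 31 with the lower barrier; in SMD acetonitrile lowers this step's barrier.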